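In `C=[C:7]=[C:5](O)[CH:3]=[O:9]>>C=[C:7]1[O:9][CH:3]=[C:5]1O`, a hydroxyl group sits on C5, a hydrogen and the doubly bonded oxygen O9 sit on the neighbouring C3, and a methylene end is doubly bonded to C7. The class of this step gathers steps that start from one molecule, drawn from a public data set and recomputed alike, in each of which, as here, a carbon-oxygen bond forms, a carbon-carbon single bond becomes a double bond, a carbon-carbon double bond becomes a single bond and a carbon-oxygen double bond becomes a single bond. Of a structure only the changing bonds, and which of them have an atom in common, decide on membership; 9 non-hydrogen atoms is the largest member's size.

The reactant is an open chain of four carbons: a formyl group, made up of C3 and O9, is joined by a single bond to C5 of an allene unit, in which C5 and C7 share one double bond and C7 and the methylene carbon share the other. The reacting atoms run in the sequence O9, C3, C5, C7, so a bond between the two ends of that sequence closes a ring. The new bond C7-O9 forms between those ends. C5-C7 drops to a single bond, C5-C3 rises to a double bond, and C3-O9 drops to a single bond. At the saddle point the reacting atoms form a ring of four atoms. The product has a new four-membered ring, in which O9 is an ether oxygen between C3 and C7, C7 carries the methylene end outside the ring, and the ring double bond has the hydroxyl group at C5 and the hydrogen at C3.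

Counted from the minimum at the reactant end of the path: electronic energies, gas phase, geometries from B3LYP-D3(BJ)/def2-SVP throughout. The barrier of this step: 41.4 kcal/mol at B3LYP-D3(BJ)/def2-SVP; 41.1 kcal/mol at ωB97M-V/def2-TZVP; the move, -0.3 kcal/mol. In its class, 123 steps computed alike, the same change comes to -2.1 kcal/mol in the median and to between -4.3 kcal/mol and -0.6 kcal/mol in eight of ten: this step lies over the upper end of that span. A median move of -2.1 kcal/mol is less than the scatter around it: the allowance counts for more than the median; for a next step of this class computed alike, add the class's median to its barrier at B3LYP-D3(BJ)/def2-SVP and allow 2.2 kcal/mol either way for the barrier at ωB97M-V/def2-TZVP: it held in eight of ten or more of these steps. This step's own barriers, 41.4 kcal/mol at B3LYP-D3(BJ)/def2-SVP and 41.1 kcal/mol at ωB97M-V/def2-TZVP, differ by 0.3 kcal/mol; with the median added the sum reads 39.3 kcal/mol and misses by 1.8 kcal/mol: within the allowance; for this one step adding the median widens the miss; the allowance is the greater distance from the median to an end of the span, so a step past the end nearer the median may still lie within it. This step is one of the 123 steps counted.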